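`CC(=O)[CH:4]=[N+:7]=[N-:5].c1cc(C[C:3]#[CH:9])co1>>CC(=O)[C@@H:4]1[N:7]=[N:5][C:3](Cc2ccoc2)=[CH:9]1`

`CC(=O)[CH:4]=[N+:7]=[N-:5].CCOC(=O)C[C:3]#[CH:9]>>CCOC(=O)C[C:3]1=[CH:9][C@@H:4](C(C)=O)[N:7]=[N:5]1`

Read from left to right, both reactions drawn here are of one class: each is a 1,3-dipolar cycloaddition of a diazo compound to an alkyne.

In the 3-furyl member and the ethoxycarbonyl member alike, the diazo compound is the same: its carbon C4 carries a hydrogen and an acetyl group and is bonded to the central nitrogen N7, which is bonded in turn to the terminal nitrogen N5. The partner in each reaction is a terminal alkyne, with a hydrogen on C9 and a methylene group on C3. In both reactions two bonds form, C4-C9 and N5-C3, and no bond breaks. C4-N7 drops to a single bond, and C9-C3 drops to a double bond. The one group that is changed stands on the methylene carbon: a 3-furyl ring in the 3-furyl member, an ethoxycarbonyl group in the ethoxycarbonyl member. That methylene carbon is next to C3, an atom that forms a new bond, and the changed group therefore sits on no reacting atom but one atom further off. Each product holds a ring of five atoms, C4, N7, N5, C3 and C9, with a double bond between N7 and N5. In that ring, C4 carries the hydrogen and the acetyl group, and C3 carries the methylene group with the changed group on it.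

No lower barrier is named where the two lie within 1.0 kcal/mol; for either member a barrier is the height above the separated molecules; the energies at both levels rest on the geometries optimised at B3LYP-D3(BJ)/def2-SVP; the kind of energy and the medium stay the same throughout: electronic energy, in the gas phase. The 3-furyl member comes to a barrier of 21.4 kcal/mol at B3LYP/def2-SVP, the ethoxycarbonyl member to one of 18.9 kcal/mol; the gap is 2.5 kcal/mol, and the lower barrier is the ethoxycarbonyl member's. For the 3-furyl member the barrier at B3LYP-D3(BJ)/def2-SVP is 13.3 kcal/mol, for the ethoxycarbonyl member it is 11.2 kcal/mol: the two lie 2.1 kcal/mol apart, and the ethoxycarbonyl member has the lower barrier. Between B3LYP/def2-SVP and B3LYP-D3(BJ)/def2-SVP the two barriers move by -8.1 kcal/mol (the 3-furyl member) and -7.7 kcal/mol (the ethoxycarbonyl member): the gap (the ethoxycarbonyl member's barrier less the 3-furyl member's) goes from -2.5 kcal/mol to -2.1 kcal/mol and so moves by 0.4 kcal/mol. Across 327 counted pairs of 313 reactions in this class, the same change of level moves a barrier by 6.9 kcal/mol in the median and a pair's gap by 0.7 kcal/mol, sizes without sign; eight of ten gaps move by 1.8 kcal/mol or less; where the gap is called at B3LYP/def2-SVP, in 238 pairs, the order holds at B3LYP-D3(BJ)/def2-SVP in 184, turns in 11 and is too close to call in 43; the count holds this pair too. Where a further pair of the class comes in, the gap at B3LYP/def2-SVP carries over to B3LYP-D3(BJ)/def2-SVP as it is, within 1.8 kcal/mol in eight cases of ten; a single barrier is another matter: its median move, 6.9 kcal/mol, is at least twice the gap's, 0.7 kcal/mol; none of these numbers says how accurate either level is. Here the gap moves by 0.4 kcal/mol and so lies within the 1.8 kcal/mol that eight of ten keep; the ethoxycarbonyl member has the lower barrier at B3LYP/def2-SVP and at B3LYP-D3(BJ)/def2-SVP alike: the order holds.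

How often such an estimate holds was counted on some computed cases of the class; for further cases it may hold less often.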